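Let me read the drawing. The step is `Br/[CH:5]=[CH:8]/[CH2:1][N:2]=[N+:4]=[N-:6]>>Br[C@@H:5]([N:6]=[N+:4]=[N-:2])[CH:8]=[CH2:1]`.

On the left, C5 carries bromine and one hydrogen. C5 is double-bonded to C8. C8 carries one hydrogen and is joined to the methylene carbon C1. C1 holds the azide group through N2. That group runs N2, N4, N6, and N6 is its free end. N4 bears the formal plus charge, N6 the formal minus charge.

Now the right side. C5 holds bromine, hydrogen, C8 and N6. C8 is double-bonded to C1, and C1 is a methylene end. N2 is now the free end of the azide group, with the formal minus charge. N4 keeps the plus charge.

As drawn, from left to right, this step is a [3,3]-sigmatropic shift of an allylic azide (Winstein rearrangement).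

I write the changes down. N6-C5 forms. N2-C1 breaks. C1-C8 rises to a double bond. C8-C5 drops to a single bond. N6-N4 and N4-N2 are drawn double on both sides, and I leave them to the calculation.

The atoms in line run C5, C8, C1, N2, N4, N6. C5 and N6 stand at the two ends of that line, so the new bond joins its ends. Bromine stays on C5 throughout.

The drawing tells me which bonds change. It leaves the heights and the timing open.

Now I fix my terms: barriers are counted from the minimum at the reactant end of the path; unless something else is named they are given in electronic energy, in the gas phase, at B3LYP-D3(BJ)/def2-SVP. The bond orders are of Wiberg's kind, in the IAO basis.

Then I walk the path from the reactant end. Where does the transition state lie? The transition state comes at 44% of the stretch of the path in which the bonds change. Judged by how far the bond changes have come, the transition state is central.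

How high is that saddle point? The calculation gives a barrier in electronic energy above the minimum at the reactant end of the path at B3LYP-D3(BJ)/def2-SVP in the gas phase that comes to 27.6 kcal/mol. Right beside it stands a barrier in electronic energy above the minimum at the reactant end of the path at ωB97M-V/def2-TZVP//B3LYP-D3(BJ)/def2-SVP in the gas phase that comes to 29.9 kcal/mol.

I look at N6-C5 and N2-C1 at the next stop. At 49% of the stretch of the path in which the bonds change the electronic energy at B3LYP-D3(BJ)/def2-SVP in the gas phase is 27.1 kcal/mol above the minimum at the reactant end of the path, with N6-C5 at 2.01 Å (bond order 0.45), N2-C1 at 2.24 Å (0.25).

Do the two bonds change together or one after the other? Along the path N6-C5 lags behind N2-C1. N2-C1 reaches half of its change at 33% of the stretch of the path in which the bonds change, and N6-C5 reaches half of its change at 53% of that stretch.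

I stay with N6-C5 and N2-C1 and go on. At 98% of the stretch of the path in which the bonds change the electronic energy at B3LYP-D3(BJ)/def2-SVP in the gas phase is 7.6 kcal/mol above the minimum at the reactant end of the path, with N6-C5 at 1.49 Å (bond order 0.93), N2-C1 at 2.93 Å (0.01). The point at 98% of that stretch is not the path's end: its energy stands 9.2 kcal/mol above the minimum at the product end of the path. The step has a -1.6 kcal/mol reaction energy in electronic energy between the minima at the two ends of the path at B3LYP-D3(BJ)/def2-SVP in the gas phase.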